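A: The forecaster had the structures, the bonds that change, the level and the medium in front of it, and it had no number of the calculation at all. This is the step it looked at: `COC(=O)c1cccc([C:6](=[O:3])[CH2:5][C:4](=[O:7])[O-:1])c1>>COC(=O)c1cccc([C:6]([O-:3])=[CH2:5])c1.[C:4](=[O:7])=[O:1]`.

B: What can anyone read from that drawing?

A: The step drawn here, read from left to right, is a loss of carbon dioxide from a beta-keto carboxylate. C4 carries O1 and O7, and C5 links it to the ketone carbon C6, which bears O3 and the aromatic ring. The ester group stands on the same ring, meta to C6. The negative charge is drawn on O1 on the left and on O3 on the right. One drawn bond changes outright: C4-C5 breaks.

B: So how would someone with only that drawing reason?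

A: The forecaster reasoned that the electron pair of C4-C5 would pass through C5 into the carbonyl at C6. It thought the ketone would be essential for receiving that pair. It reasoned, mistakenly, that the aryl ring would spread the charge, which in the enolate is shared by C5 and O3 and cannot pass by resonance into a ring on C6, and it expected the ester group to help a little further.

B: And the cost of the step?

A: The forecaster reasoned that no proton would need to move, so the cost would lie in stretching C4-C5. It concluded that the ring and the ester group should keep the barrier on the lower side.

B: What about the geometry at the saddle point?

A: The forecaster expected C4-C5 to be stretched past its normal length there. It concluded that the transition state would be central, since the products would be two separate fragments.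

B: Then let us turn to the calculation. How high is the climb?

A: What follows is electronic energy at ωB97M-V/def2-TZVP on geometries from B3LYP-D3(BJ)/ma-def2-SVP (with p functions on hydrogen) in a conductor-like polarizable continuum model of water, with each barrier counted from the reactant at its lowest located minimum, wherever nothing else is named; the geometries were optimised in that medium too. The calculation gives the step a barrier of 23.4 kcal/mol in electronic energy above the reactant at its lowest located minimum at ωB97M-V/def2-TZVP//B3LYP-D3(BJ)/ma-def2-SVP (with p functions on hydrogen) in a conductor-like polarizable continuum model of water. The blind forecast of 23.0 kcal/mol for the barrier in electronic energy above the reactant at its lowest located minimum at ωB97M-V/def2-TZVP//B3LYP-D3(BJ)/ma-def2-SVP (with p functions on hydrogen) in a conductor-like polarizable continuum model of water turned out 0.4 kcal/mol too low, which counts as a hit.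

B: How do the two sides of the step compare?

A: The step comes with a reaction energy of 23.2 kcal/mol in electronic energy between the separate, relaxed molecules of the two sides at ωB97M-V/def2-TZVP//B3LYP-D3(BJ)/ma-def2-SVP (with p functions on hydrogen) in a conductor-like polarizable continuum model of water.

B: And the bond that breaks?

A: The reactant has C4-C5 measuring 1.56 Å at the reactant end of the path, and the saddle point has C4-C5 measuring 2.51 Å at the transition state. For that distance, the forecast of 2.15 Å for C4-C5 turned out 0.36 Å too short.

B: What characterises the saddle point itself?

A: It carries a single imaginary frequency of 282i cm-1, and the path runs in one stage.

B: How far have the charges and the bonds come by then?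

A: Charges are IAO charges and bond orders are Wiberg bond orders in the IAO basis, at B3LYP-D3(BJ)/ma-def2-SVP (with p functions on hydrogen). The reactant has a charge of 0.52 e on C4 at the reactant end of the path, and the saddle point has a charge of 0.66 e on C4 at the transition state. Next door, the reactant has a charge of -0.37 e on C5 at the reactant end of the path, and the saddle point has a charge of -0.52 e on C5 at the transition state. Among the bonds, the saddle point carries a bond order of 0.15 for C4-C5 and a bond order of 1.47 for C5-C6. Around the ketone carbon stands a bond order of 1.40 for C6-O3. The two bonds to oxygen on C4 show a bond order of 1.84 for O1-C4 and a bond order of 1.84 for C4-O7. C4-C5 stands at 84% of its change in bond order.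

B: And the place of the saddle point along the path?

A: The blind forecast that the transition state would be central does not hold: the saddle point is late.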